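`Br/[CH:7]=[CH:6]/[CH:5]=[CH2:3].NC(=O)[CH:2]=[CH2:8]`

Bromine sits on C7, at one end of a four-carbon chain whose other end, C3, is a plain methylene, and the carbamoyl group sits on C2, whose neighbour C8 is also a plain methylene: `Br/[CH:7]=[CH:6]/[CH:5]=[CH2:3].NC(=O)[CH:2]=[CH2:8]>>NC(=O)[C@H:2]1[CH2:3][CH:5]=[CH:6][C@H:7](Br)[CH2:8]1`. As drawn, from left to right, this step is a Diels-Alder reaction.

On the left stand two molecules. The diene `[CH2:3]=[CH:5]/[CH:6]=[CH:7]/Br` has its double bonds at C3-C5 and C6-C7, with the single bond C5-C6 between them. The dienophile `[CH2:8]=[CH:2]C(N)=O` is acrylamide, with its double bond at C2-C8. On the right stands one molecule, `NC(=O)[C@H:2]1[CH2:3][CH:5]=[CH:6][C@H:7](Br)[CH2:8]1`, a cyclohexene that carries bromine and the carbamoyl group on its ring. Two new carbon-carbon bonds appear on the product side. C3-C2 joins the methylene end of the diene to the carbon bearing the carbamoyl group, and C7-C8 joins the bromine-bearing end to the methylene carbon of acrylamide. C3-C5, C6-C7 and C2-C8 each drop to a single bond, and C5-C6 rises to a double bond. The six-membered ring runs C2, C3, C5, C6, C7, C8, which places C8 between the two substituted carbons. C2 and C7 are the two stereocentres drawn in the product.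

Both levels are run on one set of geometries, from B3LYP-D3(BJ)/def2-SVP; a reaction energy is the difference between the separate, relaxed molecules of the two sides; the energies are electronic, in the gas phase. From B3LYP/def2-SVP to B3LYP-D3(BJ)/def2-SVP this step's reaction energy goes from -41.4 kcal/mol to -50.2 kcal/mol: a shift of -8.8 kcal/mol. In this class, with 4,069 steps counted, shifts run from -11.3 kcal/mol to -7.7 kcal/mol in eight cases of ten, with a median of -9.3 kcal/mol; this step is among those counted and lies inside that span. For a further step of this class, take 9.3 kcal/mol off its reaction energy at B3LYP/def2-SVP to estimate the one at B3LYP-D3(BJ)/def2-SVP, allowing 2.0 kcal/mol (how far that span reaches from its median); that margin is on the change of level alone. This step by the rule: -41.4 kcal/mol less 9.3 kcal/mol comes to -50.7 kcal/mol; the value computed at B3LYP-D3(BJ)/def2-SVP is -50.2 kcal/mol; the two values lie 0.5 kcal/mol apart, inside the margin.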